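What happens to this carbon skeleton when it rearranges, and how high is the barrier?

Let us begin with the drawing: `FC(F)(F)[C@H:7]([CH2:4][CH:3]=[CH2:5])[C:8](c1ccccc1)=[CH2:9]>>FC(F)(F)/[CH:7]=[C:8](/c1ccccc1)[CH2:9][CH2:5][CH:3]=[CH2:4]`. In the reactant, C7 carries the trifluoromethyl group, one hydrogen, the three-carbon arm that starts at C4, and the alkene carbon C8. C8 carries the phenyl group and is doubly bonded to the methylene end C9. Along the arm, C4 is a methylene, and C3 bears one hydrogen and is doubly bonded to the methylene end C5. The two substituents, trifluoromethyl and phenyl, therefore stand on neighbouring carbons of the reacting chain.

Now trace that chain from one end to the other: C5, C3, C4, C7, C8, C9. These are six carbons in a row, with a double bond at each end and the single bond C4-C7 in the middle.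

Next, look at the product. C7 and C8 are doubly bonded there, C9 is a methylene tied to C5, which is a methylene too, and C3 and C4 form a double bond at the far end of the chain. C7 is a stereocentre in the reactant and a doubly bonded carbon in the product. So the two methylene ends of the reactant, C5 and C9, have to meet: C5-C9 forms and C4-C7 breaks. In the same step, C3-C4 rises to a double bond, C7-C8 rises to a double bond, C5-C3 drops to a single bond and C8-C9 drops to a single bond. This bond shift is a Cope rearrangement. At the saddle point the reacting atoms form a ring of six atoms, and its shape is a boat.

How high does that boat-shaped saddle point stand?

No structure was relaxed in a solvent: each number there rests on single points at the gas-phase geometries and is set against the gas phase; energies are electronic, at B3LYP-D3(BJ)/def2-SVP, the barrier counted from the minimum at the reactant end of the path; 0.5 kcal/mol or less counts as about the same. For this rearrangement the calculation finds a barrier of 36.6 kcal/mol in the gas phase. The trifluoromethyl group stays on C7 and the phenyl group stays on C8 from reactant to product. In the conductor-like model acetonitrile raises the barrier by 0.5 kcal/mol and toluene raises it by 0.3 kcal/mol: both count as about the same as in the gas phase. In SMD acetonitrile raises the barrier by 0.3 kcal/mol and toluene lowers it by 0.1 kcal/mol: both count as about the same as in the gas phase. Which of the two continuum models is used, the conductor-like one or SMD, moves the barrier by no more than 0.5 kcal/mol for either solvent. The charges are IAO charges. The labelled atoms are the carbons C3, C4, C5, C7, C8 and C9 of the drawn chain: C5-C9 forms, C4-C7 breaks, C3-C4 and C7-C8 rise to double bonds, and C5-C3 and C8-C9 drop to single bonds. Signs aside, the labelled atoms bear about as much charge at the transition state as at the reactant end of the path. Take 100 steps computed alike whose labelled atoms bear about as much charge, signs aside, at the transition state: acetonitrile in the conductor-like model lowers the barrier in 51 of them, leaves it about the same in 33 and raises it in 16; this step is among the 33 with about the same barrier; in SMD acetonitrile leaves this step's barrier about the same. B3LYP-D3(BJ)/def2-SVP puts this step's gas-phase barrier too low: on the same geometries ωB97M-V/def2-TZVP gives 44.2 kcal/mol.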